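`[CH2:1]=[CH2:7].C=[C:8]=[C:5](NC)[NH2:2]`

How high is the barrier for the step in which H2 moves from N2 to C1 while C7 and C8 join, and what does its transition state look like?

On seeing the structures, the forecaster thought of an ene-type transfer. Let us first name the molecules: partner A is `C=[C:8]=[C:5]([NH2:2])NC`, which bears N2, H2, C5 and C8, and partner B is `[CH2:1]=[CH2:7]`, which bears C1 and C7. In partner A, C5 bears N2 and a methylamino group and is doubly bonded to C8. C8 is the central carbon of the allene unit, with a terminal methylene on its other side. Partner B is simply two carbons, C1 and C7, joined by a double bond.

Now read the change off the drawings. C7-C8 forms, C1-H2 forms and N2-H2 breaks. C5-N2 rises to a double bond, while C5-C8 and C7-C1 each drop to a single bond. Going round, N2, H2, C1, C7, C8 and C5 make up a ring of six atoms at the transition state.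

The forecaster reasoned that the two nitrogens on C5 would push electron density into the allene and make C8 nucleophilic toward partner B. It reasoned that the polar N2-H2 bond would stretch more easily than a carbon-hydrogen bond in an ordinary ene reaction. The forecaster assumed that the lone pair on N2 would let charge shift smoothly into the forming carbon-nitrogen double bond. It judged partner B an unactivated enophile that would keep the barrier from being low. The forecaster concluded that the allene and the nitrogen donor would still bring the barrier well below that of a plain alkene ene reaction with the same partner.

The geometry came next. The forecaster reasoned that six-membered transition states of this kind would have a long forming carbon-carbon bond and a hydrogen roughly midway in flight. With the polar donor and the push from the amino groups, H2 should stand a little past the midpoint toward C1, and C7-C8 should stay quite extended. The forecaster concluded that the transition state would be central, balanced between reactant and product character.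

Let us go through the calculation slowly, beginning with the energies. The level is ωB97M-V/def2-TZVP//B3LYP-D3(BJ)/def2-SVP in the gas phase and the energies are given in electronic energy, unless something else is named; a barrier is counted from the complex of the two partners. Over the whole step the calculation gives a -55.1 kcal/mol reaction energy in electronic energy between the minima at the two ends of the path at ωB97M-V/def2-TZVP//B3LYP-D3(BJ)/def2-SVP in the gas phase. On the way stands a barrier of 18.5 kcal/mol in electronic energy above the complex of the two partners at ωB97M-V/def2-TZVP//B3LYP-D3(BJ)/def2-SVP in the gas phase. The blind forecast of 29.0 kcal/mol for the barrier in electronic energy above the complex of the two partners at ωB97M-V/def2-TZVP//B3LYP-D3(BJ)/def2-SVP in the gas phase was 10.5 kcal/mol too high.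

Next come the distances. For the bond from H2 to C1, the computed path holds C1-H2 at 1.10 Å at the product end of the path and C1-H2 at 1.84 Å at the transition state. The forecast of 1.45 Å for C1-H2 was 0.39 Å too short. The new carbon-carbon bond appears with C7-C8 at 1.51 Å at the product end of the path and C7-C8 at 2.06 Å at the transition state. The forecast of 2.20 Å for C7-C8 was 0.14 Å too long, which counts as a hit. On the side of N2, the optimised structures have N2-H2 at 1.02 Å at the reactant end of the path and N2-H2 at 1.07 Å at the transition state.

Now the look of the transition state. The charges are IAO charges and the bond orders are of Wiberg's kind, in the IAO basis, at B3LYP-D3(BJ)/def2-SVP. Among the bonds that form and break, the calculation has C1-H2 with a bond order of 0.14 at the transition state, C7-C8 with a bond order of 0.45 and N2-H2 with a bond order of 0.76. The three bonds that shift in order appear as C5-N2 with a bond order of 1.29, C5-C8 with a bond order of 1.30 and C7-C1 with a bond order of 1.51. C1, the carbon receiving H2, carries -0.29 e on C1 at the reactant end of the path and -0.47 e on C1 at the transition state. Along the path the bonds change in one stage, and along the path N2-H2 and C1-H2 change together. C7-C8 has made 44% of its change in bond order at the transition state, while C1-H2 has made 14% of its change in bond order. Likewise, N2-H2 has made 18% of its change in bond order. On average the three forming and breaking bonds stand at 25% of their change in bond order, and the blind forecast that the transition state would be central does not hold: this is an early transition state.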